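`C(=O)(OC)c1c(C(OC)=O)c(C(=O)c2ccc(cc2)Cl)n2[n:8]cccc12.c1cc(F)ccc1[CH2:6][Br:2]`

Two bonds are at stake in this step, N8-C6 and C6-Br2, and the reaction as drawn is `C(=O)(OC)c1c(C(OC)=O)c(C(=O)c2ccc(cc2)Cl)n2[n:8]cccc12.c1cc(F)ccc1[CH2:6][Br:2]>>Clc1ccc(C(c2c(C(OC)=O)c(c3n2[n+:8](ccc3)[CH2:6]c2ccc(F)cc2)C(=O)OC)=O)cc1.[Br-:2]`. N8-C6 forms and C6-Br2 breaks.

The change drawn is a halide displacement at carbon by a pyridine-type nitrogen.

What sits around the reacting atoms? The substrate has two fused rings, one of six atoms and one of five, which share a carbon and a nitrogen. N8 belongs to the six-membered ring, bonded to one ring carbon and to the shared nitrogen. The five-membered ring carries two ester groups and a chlorophenyl ketone group, and the ketone stands on the ring carbon bonded to the shared nitrogen. C6 is a methylene carbon that bears Br2 and a fluorophenyl ring. In the product N8 carries a formal positive charge, and Br2 stands alone as bromide.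

How long are the two bonds at the transition state? The computed structure has lengths of 1.81 Å for N8-C6 and 2.75 Å for C6-Br2 in the transition structure. Beside these stand the two other pictures, with C6-Br2 of length 1.96 Å at the reactant end and N8-C6 measuring 1.48 Å at the path's product end.

What do the bonds look like in terms of electrons? Here GFN2-xTB provided the Wiberg bond orders and the charges. The saddle point has N8-C6 with a bond order of 0.54 at the saddle point, beside C6-Br2 with a bond order of 0.25.

Which partner gives electrons to the other? The substrate has given up charge at the saddle point, and the fluorobenzyl bromide has taken up charge at the saddle point.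

How high is the barrier for this step?

A neural network potential named OrbMol v2 supplied structures and energies. For the energy, counting starts at the partners' complex, in gas-phase electronic energy, save where noted. This step has a 47.0 kcal/mol barrier. The path began from a single initial conformer. The potential approximates ωB97M-V in def2-TZVPD.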